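We begin with what the two paths share, and we put the first of them on the board as `CO[C:1]1=[C:5](OC)[C@H:3](C2CC2)[C:6]1=O>>CO[C:1](/[C:5](OC)=[CH:3]/C1CC1)=[C:6]=O`. The second is `CO[C:1]1=[C:5](OC)[C@@H:3](C2CC2)[C:6]1=O>>CO[C:1](/[C:5](OC)=[CH:3]\C1CC1)=[C:6]=O`. The two drawings of the reactant are mirror images, but either enantiomer can take either path. Both paths start from a four-membered ring with one double bond and one carbonyl group in it. Let us read the atoms. C6 is the carbonyl carbon, joined to C1 and to C3. C1 and C5 each carry a methoxy group and are linked by the ring's double bond. C3 carries a hydrogen and the cyclopropyl group.

As drawn, only one bond breaks on either path, C6-C3, and no new connection forms. The ring opens, and what remains is a chain. Whenever bond orders come up this morning, the bond orders are of Wiberg's kind, in the IAO basis, at B3LYP-D3(BJ)/def2-SVP. In the drawn structures, C1-C5 drops to a single bond, C6-C1 rises to a double bond, and C5-C3 rises to a double bond. Now we read along the open chain: oxygen, C6, C1, C5, C3, then the cyclopropyl group. The methoxy groups stay where they were, on C1 and C5, and the cyclopropyl group rides along on C3.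

The bonds give us no fork, then, and the paths go by their names. The fork lies in the arrangement about the new double bond. The Z-alkene path ends at `COC(=C=O)/C(=C/C1CC1)OC`, and the E-alkene path ends at `COC(=C=O)/C(=C\C1CC1)OC`.

That leaves us some open questions. How stretched is C6-C3 when each path reaches its saddle point? How high does each saddle point stand? And how far apart are the two products in energy?

We take the Z-alkene path to its saddle point, where the optimised structure has C6-C3 measuring 2.23 Å at the Z-alkene transition state. Now we turn to the E-alkene path, and its saddle point has C6-C3 measuring 2.24 Å at the E-alkene transition state.

Next come the heights. Before we write any energy down, unless something else is named, barriers are counted from the reactant at its lowest located minimum and given in electronic energy, in the gas phase, at ωB97M-V/def2-TZVP//B3LYP-D3(BJ)/def2-SVP. For our pair, from the Z-alkene path to the E-alkene path the barrier in electronic energy above the reactant at its lowest located minimum at ωB97M-V/def2-TZVP//B3LYP-D3(BJ)/def2-SVP in the gas phase goes up by 3.7 kcal/mol, from 30.5 kcal/mol to 34.2 kcal/mol. The verdict goes on the board beside those two values: the Z-alkene path is favoured over the E-alkene path, of the paths computed.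

What sets the two saddle points apart? How far along the path does each one stand? In the calculation, the transition state is late in both paths. And the breaking bond, seen side by side? Here C6-C3 at the Z-alkene transition state, 2.23 Å, and that bond at the E-alkene transition state, 2.24 Å, are about the same.

Now the two end points, the question we left open about the products. For these, the reaction energy in electronic energy between the reactant and the product, each at its lowest located minimum at ωB97M-V/def2-TZVP//B3LYP-D3(BJ)/def2-SVP in the gas phase on the Z-alkene path, 16.7 kcal/mol, and that on the E-alkene path, 17.2 kcal/mol, are about the same.

One closing comparison goes on the board. The barrier in electronic energy above the reactant at its lowest located minimum at B3LYP-D3(BJ)/def2-SVP in the gas phase on the Z-alkene path, 26.2 kcal/mol, is lower than that on the E-alkene path, 30.4 kcal/mol.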